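The forecaster in this case had the drawn structures, the bonds that change, the level and the medium before it. It had no energy and no geometry from the calculation. The reaction as drawn is `C(C[N:3]1[C@@H](C[C@@H](O)C1)C#Cc1c(F)ccc2NC(/C(c21)=C\c1[nH]ccc1OC)=O)C[CH2:1][Br:4]>>C1[C@H]([N+:3]2(CCC[CH2:1]2)C[C@@H]1O)C#Cc1c(ccc2c1/C(C(=O)N2)=C/c1c(OC)cc[nH]1)F.[Br-:4]`. The drawing shows a ring closure in which an amine displaces bromide from its own chain. In the reactant the ring nitrogen N3 carries a four-carbon chain, and the terminal carbon of that chain, C1, bears Br4. N3-C1 forms and C1-Br4 breaks. In the product N3 has a formal positive charge, and bromide stands apart as an anion. The new ring in the product has five members.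

The forecaster reasoned that a cation and an anion arise here from a neutral reactant, and that in the gas phase nothing would ease the developing charges. It thought that the tether should hold the nitrogen lone pair near C1, and that bromide should leave readily. Against this it expected the adjacent alkynyl substituent to weaken the nucleophilicity of the ring nitrogen slightly. The forecaster pictured a late transition state with the look of an ion pair, because the attraction of the incipient ions would have to pay for breaking the carbon-bromine bond. The forecaster concluded that the barrier should reflect this balance. It expected C1-Br4 to be stretched well beyond its normal length at the saddle point, and it expected N3-C1 to remain longer than a finished ammonium bond.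

What the calculation can add is a set of numbers for this one case. The source of both geometries and energies is the neural network potential OrbMol v2. The zero is the minimum at the start of the path, in gas-phase electronic energy. For this step the calculation finds a barrier of 24.6 kcal/mol. The blind guess of 25.0 kcal/mol for the barrier proved 0.4 kcal/mol too high. Next comes a reaction energy that comes to -4.9 kcal/mol between the minima at either end, the products lying together as an ion pair. A single starting conformer stands behind the barrier.

The geometry of the saddle point remains to be examined. The Wiberg bond orders stem from GFN2-xTB. The two changing bonds show N3-C1 with a bond order of 0.35 at the saddle point and C1-Br4 with a bond order of 0.52. The optimised structures place N3-C1 at 1.50 Å in the path's last minimum, and N3-C1 at 2.01 Å at the saddle. The forecast of 2.00 Å for N3-C1 lay 0.01 Å too short. On the bromide side, the same structures have C1-Br4 at 1.95 Å at the reactant end of the path, and C1-Br4 at 2.53 Å in the transition state. The forecast of 2.65 Å for C1-Br4 was 0.12 Å too long. The potential imitates ωB97M-V with def2-TZVPD.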